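The forecaster could see the structures, the bonds that change, the level, the medium and what was asked. It could see no number from the calculation, neither an energy nor a length.

Here is the step as drawn, left to right: `CO[C@H]1[C@@H](C#N)[C@:3]2(C)[N:6]=[N:5][C@H:4]1[N:1]=[N:9]2>>CO[C@H]1[C@@H](C#N)[C:3](C)=[N:6][N:5]=[CH:4]1.[N:1]#[N:9]`.

As drawn, from left to right, this step is a retro-Diels-Alder loss of dinitrogen from the bicyclic adduct of an azine and an alkene.

Reading the reactant off the labels: C3 and C4 are the two bridgeheads of the bicycle, and three bridges of two atoms each join them. One bridge is the nitrogen pair N5 and N6, with N6 bonded to C3 and N5 bonded to C4. Another is the nitrogen pair N1 and N9, with N9 bonded to C3 and N1 bonded to C4. Both nitrogen bridges are drawn with a double bond. The remaining bridge is a carbon pair: the carbon with the cyano group is bonded to C3, and the carbon with the methoxy group is bonded to C4. C3 also carries the methyl group, and C4 carries a hydrogen.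

Going to the products, C3-N9 and N1-C4 break, and N1 and N9 leave as dinitrogen. C3-N6 rises to a double bond, C4-N5 rises to a double bond, N1-N9 rises to a triple bond, and N5-N6 drops to a single bond. What remains of the bicycle is a six-membered ring holding the other two nitrogens.

The forecaster reasoned that the step should be strongly downhill because of the exceptional stability of dinitrogen. A step that downhill should pass through an early transition state. The forecaster expected the barrier to be low beside ordinary bond-breaking. It judged that the two bridgeheads should behave differently. It reasoned that the tertiary centre C3 would carry partial radical or cationic character better than the secondary centre C4. The forecaster expected C3-N9 to be the longer bond at the transition state, with N1-C4 somewhat shorter.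

Now to the calculation. What follows is electronic energy with zero-point energy at ωB97M-V/def2-TZVP on geometries from B3LYP-D3(BJ)/def2-SVP in the gas phase, with each barrier counted from the minimum at the reactant end of the path, wherever nothing else is named.

Overall the step comes out at a reaction energy of -41.5 kcal/mol at ωB97M-V/def2-TZVP//B3LYP-D3(BJ)/def2-SVP in the gas phase, in electronic energy with zero-point energy, between the minima at the two ends of the path.

How high is the barrier? Level after level on the same structures (the saddle point and the minima on both sides, from B3LYP-D3(BJ)/def2-SVP), the barrier in electronic energy with zero-point energy above the minimum at the reactant end of the path in the gas phase reads 6.5 kcal/mol at B3LYP-D3(BJ)/def2-SVP, 6.4 kcal/mol at B3LYP/6-31G(d), 6.6 kcal/mol at B3LYP-D3(BJ)/6-31G(d), 5.3 kcal/mol at B3LYP-D3(BJ)/def2-TZVP and 9.5 kcal/mol at ωB97M-V/def2-TZVP. The blind forecast of 22.0 kcal/mol for the barrier in electronic energy with zero-point energy above the minimum at the reactant end of the path at ωB97M-V/def2-TZVP//B3LYP-D3(BJ)/def2-SVP in the gas phase turned out 12.5 kcal/mol too high.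

Next, the continuum models. The barrier, counted from the reactant at its lowest located minimum, moves by 0.5 kcal/mol on the way from the gas phase into the SMD (solvation model based on density) continuum model of acetonitrile, at B3LYP-D3(BJ)/def2-SVP, in electronic energy: the two values count as about the same. The barrier, counted from the reactant at its lowest located minimum, moves by 0.1 kcal/mol on the way from the gas phase into the SMD (solvation model based on density) continuum model of toluene, at B3LYP-D3(BJ)/def2-SVP, in electronic energy: the two values count as about the same.

Now the saddle point itself. The optimised structures have a C3-N9 distance of 1.49 Å at the reactant end of the path, then a C3-N9 distance of 1.82 Å at the transition state. The forecast of 2.15 Å for C3-N9 turned out 0.33 Å too long.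

The other breaking bond shows an N1-C4 distance of 1.48 Å at the reactant end of the path, then an N1-C4 distance of 1.78 Å at the transition state. The forecast of 2.02 Å for N1-C4 turned out 0.24 Å too long. N1-C4 at the transition state, 1.78 Å, is shorter than C3-N9, 1.82 Å.

On to the electronic side of the same structure. Charges are IAO charges and bond orders are Wiberg bond orders in the IAO basis, at B3LYP-D3(BJ)/def2-SVP. The two breaking bonds show C3-N9 with a bond order of 0.55 at the transition state and N1-C4 with a bond order of 0.59. Around them, the ring bonds show C3-N6 with a bond order of 1.26, C4-N5 with a bond order of 1.27 and N5-N6 with a bond order of 1.54. The departing nitrogen pair has N9-N1 with a bond order of 2.35.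

How do the two breaking bonds relate along the path? Along the path C3-N9 and N1-C4 change together. Along the path the bonds change in one stage. The calculation reports a synchronicity of 0.97 at the transition state, and C3-N9 and N1-C4 are about equally far along at the transition state.

Last question: how far has the step come at the saddle point? C3-N9 has made 42% of its change in bond order at the transition state, and N1-C4 has made 40% of its change in bond order. The two breaking bonds have made 41% of their change in bond order on average. The blind forecast that the transition state would be early does not hold: the saddle point is central.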